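The bonds to be made and broken can all be read from the labelled drawing: `O=C(C(F)(F)F)[CH:6]=[CH2:1].C[C:7](=[O:4])[O:2][OH:9]>>O=C(C(F)(F)F)[C@H:6]1[CH2:1][O:9]1.C[C:7]([OH:4])=[O:2]`. As drawn, from left to right, this step is an epoxidation of an alkene by a peracid (the Prilezhaev reaction). Three bonds form: C1-O9, C6-O9 and H9-O4. Two bonds break: O9-H9 and O9-O2.

The molecule holding the alkene is `[CH2:1]=[CH:6]C(=O)C(F)(F)F`, a ketone with a vinyl group on one side of its carbonyl carbon and a trifluoromethyl group on the other. Its carbon-carbon double bond is C1-C6. C1 is the methylene end and bears two hydrogens. C6 bears one hydrogen and the carbonyl carbon. The carbonyl group and the trifluoromethyl group are drawn unchanged on both sides of the reaction.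

The peracid is `C[C:7](=[O:4])[O:2][OH:9]`, peracetic acid. C7 bears a methyl group, a double bond to O4 and a single bond to O2. O2 is joined to O9, and O9 holds H9.

O9 is the atom handed over to the alkene. It gives up its bonds to O2 and H9 and takes new bonds to C1 and C6, and C1-C6 drops to a single bond. H9 ends up on O4. C7-O4 drops to a single bond, and O2-C7 rises to a double bond. The two oxygens on C7 thus trade roles.

What is new in the products is a three-membered ring of C1, C6 and O9, an epoxide with the ketone carbonyl on C6, and acetic acid, with O2 as its carbonyl oxygen and O4 as its hydroxyl oxygen. All these changes belong to the same step, and in its transition state the ketone carbonyl group is s-cis to the reacting double bond C1-C6.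

Both barriers count from the separated molecules, at B3LYP-D3(BJ)/def2-SVP, with geometries and harmonic frequencies of that level, as ideal gases at 298.15 K and 1 atm each; in this class two molecules meet at the saddle point. A Gibbs free energy of activation adds to the electronic barrier the changes in zero-point energy, thermal enthalpy and, times minus the temperature, entropy. In electronic energy 16.0 kcal/mol, in free energy 26.6 kcal/mol: this reaction's correction comes to +10.6 kcal/mol. By itself the entropy term is +10.8 kcal/mol: two molecules that moved freely are one unit at the saddle point, and that motion is now vibration. In the 177 reactions counted for this class the median correction is +10.8 kcal/mol, four in five from +10.2 kcal/mol to +11.8 kcal/mol; here it lies inside that range. What to try on a further reaction of the class: add 10.8 kcal/mol, allow a margin of 1.0 kcal/mol; at least four cases in five stayed inside that. For this reaction the sum is 26.8 kcal/mol, the computed barrier 26.6 kcal/mol: a gap of 0.2 kcal/mol, inside the margin.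

How often such an estimate holds was counted on some computed cases of the class; for further cases it may hold less often.

B3LYP-D3(BJ)/def2-SVP puts this step's electronic barrier too low. On the same geometries ωB97M-V/def2-TZVP gives this step an electronic barrier of 29.3 kcal/mol, though it may overshoot there.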